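A: The reaction as drawn is `CC(C)/[CH:4]=[CH:9]/C(=O)Nc1cccc(c1)Oc1nc(nc2CCSCc21)Nc1ccc(OC)cc1.[CH:5]1C[CH:1]=[CH:2][CH:3]=1>>c1cc(Oc2nc(nc3c2CSCC3)Nc2ccc(cc2)OC)cc(c1)NC(=O)[C@H:9]1[C@H:5]2C[C@@H:1]([C@@H:4]1C(C)C)[CH:2]=[CH:3]2`. The drawing shows a Diels-Alder reaction. The forecaster thought at once that both new bonds should form in one step.

B: What did it have to go on?

A: The forecaster saw the drawings, the bonds that change, the method and what was asked, but no number.

B: What did it make of the double bond C9-C4?

A: The forecaster reasoned that the amide carbonyl on C9 should pull electron density out of that bond. It reasoned further that the nitrogen lone pair would feed the carbonyl and make it a weaker acceptor than an ester or a ketone.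

B: And the isopropyl group on C4?

A: The forecaster expected that group to donate electron density and raise the acceptor orbital. It thought the group would obstruct the approach of C1 as well. Each effect should add to the barrier, compared with a simple acrylic amide.

B: Did anything pull the other way?

A: The forecaster judged cyclopentadiene to be an unusually reactive diene. It reasoned that electronic energy leaves out the entropy penalty of bringing two molecules together. It expected dispersion attraction between the diene and the amide and aryl region to lower the transition state.

B: What about the two forming bonds?

A: The forecaster reasoned that the carbon remote from the carbonyl should be the electrophilic end and bond first, so it expected C4-C1 to be shorter than C9-C5. It thought the isopropyl group would oppose this preference, so it expected a smaller gap between the two than usual.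

B: Now the calculation. What stands behind its numbers?

A: Both geometries and energies were obtained with the neural network potential OrbMol v2. The potential aims to copy ωB97M-V with def2-TZVPD. Geometries and energies both carry a correction from a small network trained on similar steps at the potential's target DFT level. The measure is gas-phase electronic energy, from the separate molecules.

B: How high is the climb?

A: The calculation gives an activation barrier of 15.4 kcal/mol. The blind guess of 18.0 kcal/mol for the barrier was 2.6 kcal/mol too high. One starting conformer stands behind the barrier.

B: And the two sides against each other?

A: Here the molecules show a reaction energy that comes to -25.7 kcal/mol between the isolated, relaxed molecules of both sides.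

B: How far have the bonds changed at the saddle point?

A: Wiberg bond orders and charges come from GFN2-xTB. The two forming bonds carry a bond order of 0.41 for C4-C1 at the saddle point and a bond order of 0.28 for C9-C5. The alkene bond of the substrate carries a bond order of 1.43 for C9-C4. Across the diene carbons stand a bond order of 1.41 for C1-C2, a bond order of 1.41 for C2-C3 and a bond order of 1.48 for C3-C5.

B: Now the distances.

A: For scale, the calculation shows a C4-C1 separation of 1.56 Å at the path's product end and C9-C5 measuring 1.57 Å at the path's product end. Against those stands C4-C1 measuring 2.07 Å at the saddle. The guess of 2.17 Å for C4-C1 ended up 0.10 Å too long.

B: And the other forming bond?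

A: Its counterpart comes to C9-C5 measuring 2.31 Å in the transition structure. The forecast of 2.31 Å for C9-C5 proved right to the printed digit. The carbonyl group on the alkene lies away from the diene (exo), and the other approach is not told here.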